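The ring of atoms in which the bonds change can be picked out of the reaction as drawn: `[CH:7]#[N+:5][NH-:8].CC(=O)O[C:2]1=[CH:9]CCC1>>CC(=O)O[C@:2]12CCC[C@H:9]1[NH:8][N:5]=[CH:7]2`. As drawn, from left to right, this step is a 1,3-dipolar cycloaddition of a nitrile imine to an alkene.

Five atoms make up that ring: C7, N5 and N8 from one molecule, C2 and C9 from the other. The nitrile imine `[CH:7]#[N+:5][NH-:8]` is a chain of three heavy atoms with C7 and N8 at its ends, each carrying a hydrogen. N5 bears a formal positive charge and N8 a formal negative charge. The alkene `CC(=O)O[C:2]1=[CH:9]CCC1` is a cyclopentene with its double bond between C2 and C9. An acetate group sits on C2 through its oxygen, and a hydrogen sits on C9. The product `CC(=O)O[C@@:2]12[CH:7]=[N:5][NH:8][C@@H:9]1CCC2` is a single molecule of two fused five-membered rings, a cyclopentane and a ring holding two adjacent nitrogens. Two bonds form. C7-C2 joins the carbon end of the nitrile imine to the acetate-bearing carbon, and N8-C9 joins the nitrogen end to the carbon with the hydrogen. C2-C9 drops to a single bond and becomes the edge shared by the two rings. The C7-N5 triple bond is drawn as a double bond in the product. The formal charges on N5 and N8 are gone. C2 and C9 are both drawn as stereocentres in the product.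

The geometries, the harmonic frequencies and the energies all come from one level, B3LYP-D3(BJ)/def2-SVP in the gas phase; both reaction energies are taken between the separate, relaxed molecules of the two sides, the reactant side's energy being taken off the product side's; throughout this class two molecules become one. A correction of +5.8 kcal/mol leads from this step's reaction energy of -65.0 kcal/mol in electronic energy to -59.2 kcal/mol with zero-point energy. The correction is a change in zero-point energy, the energy that every vibration keeps even at absolute zero: where two molecules join, part of their translation and rotation turns into new vibrations, which add to the product side's zero-point energy. Class aside, over 22,029 computed steps in which two molecules become one, none larger than 28 non-hydrogen atoms, +4.5 kcal/mol is the median correction, and from +3.4 kcal/mol to +5.6 kcal/mol lie four in five; for a step whose class is not counted, that gives: electronic reaction energy plus 4.5 kcal/mol, margin 1.1 kcal/mol. That count is mostly of cycloadditions, though, and a whole class of any kind can lie outside its margin. Narrowed to this class (324 counted steps) the median correction is +5.7 kcal/mol and four in five fall between +4.5 kcal/mol and +6.3 kcal/mol; the step told here stands inside that range. To estimate the reaction energy with zero-point energy of a further step of this class, add 5.7 kcal/mol to its electronic reaction energy and allow 1.2 kcal/mol, that range's farthest reach from its median; what the margin covers is the correction's spread, not the error of a reaction energy. Worked on this step, the rule by the count of molecules gives -60.5 kcal/mol; computed: -59.2 kcal/mol; 1.3 kcal/mol apart, outside the count's margin of 1.1 kcal/mol. Worked with the class's median, -65.0 kcal/mol plus 5.7 kcal/mol comes to -59.3 kcal/mol, 0.1 kcal/mol from the computed -59.2 kcal/mol, inside the class's margin of 1.2 kcal/mol; the nearer estimate is the class's.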